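`C/[N+:2]([CH2-:3])=[CH:7]/[C:9](C)=O.C/[CH:5]=[CH:4]/[N+](=O)[O-]`

Look at the reacting atoms as drawn. In the first molecule N2 carries a methyl group and a positive charge, and it stands between C3, a bare methylene end with the negative charge, and C7, which bears an acetyl group. In the second molecule C4 carries the nitro group and C5 carries a methyl group, with a double bond between them. The step as drawn is `C/[N+:2]([CH2-:3])=[CH:7]/[C:9](C)=O.C/[CH:5]=[CH:4]/[N+](=O)[O-]>>C[N:2]1[CH2:3][C@@H:5](C)[C@H:4]([N+](=O)[O-])[C@@H:7]1[C:9](C)=O`. The step drawn here, read from left to right, is a 1,3-dipolar cycloaddition of an azomethine ylide to an alkene. Which bonds are new? Two bonds form, C7-C4 and C3-C5, and a ring closes through N2.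

What would you expect before any calculation? The forecaster reasoned that the acetyl group stabilised the ylide and that the methyl group on the alkene added some cost to the barrier. The forecaster reasoned that two pi bonds traded for two sigma bonds and the lost charge separation of the ylide would carry the step downhill. Eclipsing among the four ring substituents should give some of that back.

Which number do we mean by the barrier? Unless the sentence names something else, read every energy as electronic energy at ωB97M-V/def2-TZVP on geometries from B3LYP-D3(BJ)/def2-SVP in the gas phase and every barrier as measured from the separated molecules. The transition state computed for this step is the exo one; the endo one lies lower in energy. The saddle point comes with a 3.0 kcal/mol barrier at ωB97M-V/def2-TZVP//B3LYP-D3(BJ)/def2-SVP in the gas phase, in electronic energy, above the separated molecules. The blind forecast of 9.0 kcal/mol for the barrier in electronic energy above the separated molecules at ωB97M-V/def2-TZVP//B3LYP-D3(BJ)/def2-SVP in the gas phase turned out 6.0 kcal/mol too high.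

Now go through the kinds of energy. Zero-point energy brings you to a 4.6 kcal/mol barrier at ωB97M-V/def2-TZVP//B3LYP-D3(BJ)/def2-SVP in the gas phase, in electronic energy with zero-point energy, above the separated molecules. What is the enthalpy of activation? It is the heat taken up on the way to the saddle point at constant pressure. Enthalpy gives you a 4.0 kcal/mol barrier at ωB97M-V/def2-TZVP//B3LYP-D3(BJ)/def2-SVP in the gas phase, in enthalpy, above the separated molecules. Free energy brings an 18.0 kcal/mol barrier at ωB97M-V/def2-TZVP//B3LYP-D3(BJ)/def2-SVP in the gas phase, in free energy (harmonic, 1 atm), above the separated molecules. Treat the low modes after Grimme and you meet an 18.5 kcal/mol barrier at ωB97M-V/def2-TZVP//B3LYP-D3(BJ)/def2-SVP in the gas phase, in free energy (low modes after Grimme, 1 atm), above the separated molecules. And the standard state? The harmonic treatment then has a 16.1 kcal/mol barrier at ωB97M-V/def2-TZVP//B3LYP-D3(BJ)/def2-SVP in the gas phase, in free energy (harmonic, 1 M), above the separated molecules. The Grimme treatment has a 16.6 kcal/mol barrier at ωB97M-V/def2-TZVP//B3LYP-D3(BJ)/def2-SVP in the gas phase, in free energy (low modes after Grimme, 1 M), above the separated molecules.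

From where do you count? Until now we counted from the separated molecules. The two partners also form a complex, and that zero gives a 12.9 kcal/mol barrier at ωB97M-V/def2-TZVP//B3LYP-D3(BJ)/def2-SVP in the gas phase, in electronic energy, above the complex of the two partners. The same zero gives a 14.7 kcal/mol barrier at ωB97M-V/def2-TZVP//B3LYP-D3(BJ)/def2-SVP in the gas phase, in free energy (low modes after Grimme, 1 M), above the complex of the two partners. How far apart do the two zeros lie? Counted from the complex of the two partners the barrier in electronic energy at B3LYP-D3(BJ)/def2-SVP in the gas phase is 13.2 kcal/mol higher than counted from the separated molecules. The depth of the complex is no sharp number here: in a double-zeta basis close partners borrow each other's basis functions, and that lowers both the complex and the transition state by a few kcal/mol against the separated molecules.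

Where does the step lead? The path shows a reaction energy of -44.0 kcal/mol at ωB97M-V/def2-TZVP//B3LYP-D3(BJ)/def2-SVP in the gas phase, in electronic energy, between the minima at the two ends of the path. It also shows a reaction energy of -34.6 kcal/mol at B3LYP-D3(BJ)/def2-SVP in the gas phase, in electronic energy, between the minima at the two ends of the path. The two sides show a reaction energy of -55.7 kcal/mol at ωB97M-V/def2-TZVP//B3LYP-D3(BJ)/def2-SVP in the gas phase, in electronic energy, between the separate, relaxed molecules of the two sides. The blind forecast of -41.0 kcal/mol for the reaction energy in electronic energy between the separate, relaxed molecules of the two sides at ωB97M-V/def2-TZVP//B3LYP-D3(BJ)/def2-SVP in the gas phase turned out 14.7 kcal/mol too high.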